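A dimethylboryl group and a pentafluorophenyl group stand on neighbouring carbons of a five-membered ring in the reaction `C[B:4](C)[C@H:6]1[CH:5]=[CH:8][CH:1]=[C:9]1c1c(F)c(F)c(F)c(F)c1F>>C[B:4](C)[C@@:9]1(c2c(F)c(F)c(F)c(F)c2F)[CH:6]=[CH:5][CH:8]=[CH:1]1`. The step drawn here, read from left to right, is a [1,5]-sigmatropic shift of a boryl group around a cyclopentadiene ring. The reactant is a substituted cyclopentadiene whose ring runs C6, C5, C8, C1, C9 and back to C6. C6 is the single saturated ring carbon and a stereocentre as drawn: it bears one hydrogen and boron B4, and B4 carries two methyl groups, which gives it three carbon neighbours in all. The two ring double bonds are C8-C5 and C9-C1. C9 carries no hydrogen; its substituent is the pentafluorophenyl ring, joined through one carbon and with fluorine on each of the other five positions of that ring. C5, C8 and C1 each bear one hydrogen. Boron is the migrating atom: B4-C9 forms and B4-C6 breaks, which carries the dimethylboryl group from C6 onto its ring neighbour C9. In the same step C6-C5 rises to a double bond and C1-C8 rises to a double bond; C9-C1 drops to a single bond and C8-C5 drops to a single bond. The ring bond between C6 and C9 is drawn single on both sides, and the two methyl groups stay on boron. What is new in the product is a quaternary ring carbon: C9 now bears both boron and the pentafluorophenyl ring, and C6, still holding its hydrogen, has become an alkene carbon of the new diene. Geometries from B3LYP-D3(BJ)/def2-SVP; on them electronic energies in the gas phase, barriers from the reactant at its lowest located minimum. From B3LYP-D3(BJ)/def2-SVP to B3LYP-D3(BJ)/def2-TZVP this step's barrier goes from 9.8 kcal/mol to 10.2 kcal/mol: by +0.4 kcal/mol. The 38 steps of its class computed alike show +0.7 kcal/mol in the median for that change, eight of ten between +0.3 kcal/mol and +0.9 kcal/mol: this step lies inside that span. What to allow for on a next step of this class computed alike: 0.4 kcal/mol around the barrier at B3LYP-D3(BJ)/def2-SVP with the class's median added, as in eight of ten or more of these steps. This step's own sum, 10.5 kcal/mol, misses its barrier at B3LYP-D3(BJ)/def2-TZVP by 0.3 kcal/mol: within the allowance; with nothing added the two barriers lie 0.4 kcal/mol apart; this step is one of the 38 steps counted.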